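A: The forecaster could see the structures and the bonds that change, together with the level and the medium; every calculated number stayed hidden from it. The step as drawn: `c1(cc[c:4]([cH:6][c:2]1OC)Nc1nc2c(n(c(=O)c(=O)n2-c2cccc(NC(C=C)=O)c2)C(C)C)cn1)N1CCN(C)CC1.[CH3:5]>>C(Nc1cccc(-n2c3c(n(c(c2=O)=O)C(C)C)cnc(n3)N[C:4]2C=CC(=[C:2](OC)[C@H:6]2[CH3:5])N2CCN(C)CC2)c1)(=O)C=C`

B: What class of step is that?

A: The drawing shows an attack of a small carbon radical on a carbon of a six-membered aromatic ring.

B: Which atoms should I watch?

A: C5 is the carbon of the methyl radical, and C6 is a ring carbon bearing hydrogen. C6 stands between C2, which carries the methoxy group, and C4, which carries the bridging amino nitrogen. C6-C5 forms, and C4-C6 and C2-C6 each drop to a single bond.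

B: What did the forecaster make of the barrier?

A: The forecaster reasoned from methyl addition to an unsubstituted benzene ring. It thought that the electron-rich ring would give the nearly neutral radical no polar help and might oppose attack slightly.

B: Anything pulling the other way?

A: The forecaster expected spin on C4 and C2 to gain stabilization from the nitrogen and oxygen lone pairs. It judged that the flanking groups would add only a minor cost. It assumed that dispersion attraction from the large substrate would lower the barrier. The forecaster concluded that the barrier should lie close to the benzene value or a little below it.

B: And the geometry?

A: The forecaster reasoned that a full carbon-carbon sigma bond would outweigh what the ring gives up. It expected an exothermic step with an early transition state. The forming bond should remain long there.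

B: So what does the calculation say?

A: Gas-phase electronic energy is meant, counted from the isolated molecules. The neural network potential OrbMol v2 produced both geometries and energies.

B: How high is the barrier?

A: The computation gives a 7.9 kcal/mol barrier. The blind forecast of 7.5 kcal/mol for the barrier lies 0.4 kcal/mol under the calculated value. The path was traced from one initial conformer.

B: And the energy of the whole step?

A: The step comes out at a -15.9 kcal/mol reaction energy, between the separate, relaxed molecules of the two sides.

B: What do the ring bonds to C6 look like?

A: The ring has C4-C6 of length 1.39 Å at the path's start and C2-C6 at 1.39 Å at the reactant end. Next come C4-C6 at 1.42 Å in the transition state and C2-C6 at 1.41 Å in the transition structure. Then come C4-C6 at 1.50 Å at the product end of the path and C2-C6 at 1.50 Å at the path's end.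

B: And the new bond to the methyl carbon?

A: The optimised structures have a C6-C5 length of 1.55 Å in the path's last minimum and C6-C5 at 2.17 Å at the saddle point. The guess of 2.30 Å for C6-C5 is 0.13 Å longer than the calculated value. The potential aims to copy ωB97M-V with def2-TZVPD. The energy of the separated reactants was raised by four tenths of a kcal/mol, a shift fitted to DFT on similar steps.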